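`[Pd:5]<-1(<-[C:6]2N(c3c(C)cc(C)cc3C)C=CN2c2c(C)cc(C)cc2C)([c:4]2c(cc3S(N(CNc3c2)C)(=O)=O)S(=O)(=O)N)(<-[CH2:2]=[CH:3]1C#N)[Br:1]`

The nitrile stays on C3 across this step, the sulfonamide group stays on the aryl ring beside C4, and the fused ring with its sulfonyl group, its methyl-bearing nitrogen and its amine nitrogen stays untouched. The change itself plays out among Pd5, C2, C3 and C4: `[Pd:5]<-1(<-[C:6]2N(c3c(C)cc(C)cc3C)C=CN2c2c(C)cc(C)cc2C)([c:4]2c(cc3S(N(CNc3c2)C)(=O)=O)S(=O)(=O)N)(<-[CH2:2]=[CH:3]1C#N)[Br:1]>>[Pd:5]<-12(<-[C:6]3N(C=CN3c3c(C)cc(cc3C)C)c3c(cc(cc3C)C)C)(<-[cH]3c4c(cc([c:4]31[CH2:2][C@H:3]2C#N)S(=O)(=O)N)S(=O)(N(C)CN4)=O)[Br:1]`. What happens here is an insertion of an alkene into a bond between palladium and an aryl carbon. An arrow in the drawing shows a ligand atom that lends electrons to the metal, and neighbouring carbons with arrows are held side-on as one unit. A neural network potential named OrbMol v2 gave both geometries and energies. At the start Pd5 carries a dimesityl imidazolylidene carbene and bromide. The aryl ring sits on Pd5 through C4, and the alkene of the acrylonitrile sits on Pd5 through C2 and C3, with C2 as its terminal methylene carbon. As drawn, C4-C2 forms, Pd5-C2 breaks and Pd5-C4 loosens. In the end structure C2 is a methylene carbon between C4 and C3, and C3, still carrying its nitrile, is bonded to Pd5.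

The drawing leaves several things open. Which groups stand across the metal from each other? How does the alkene lie at the start? How far has the bond between C4 and C2 formed at the saddle point, and how far has Pd5-C4 loosened by then? How is the ring that moved held at the end? What does the step cost in energy?

The arrangement around the metal comes first. At the start C4 stands across Pd5 from Br1, at the end C3 from C6; rearranged forms were not computed. At the start the alkene already lies near the plane of the other ligands, and the cost of turning it from an upright form is not counted. The forming bond is next. C4-C2 measures 1.94 Å at the transition state, against 2.67 Å at the start and 1.52 Å at the end. The bonds to the metal follow it. Pd5-C4 passes from 2.02 Å at the start to 2.13 Å at the transition state, and Pd5-C2 is 2.33 Å at the start, 2.29 Å in the transition state and 2.77 Å at the end. C3-C2 moves from 1.36 Å through 1.44 Å at the transition state to 1.53 Å. Pd5-C3 is 2.09 Å at the transition state and 2.07 Å at the end. At the end the ring that moved is held side-on by Pd5, through C4 and a neighbouring carbon, drawn as two arrows. For the remaining ligands, at the saddle point Pd5-Br1 reads 2.46 Å; it is 2.52 Å at the start and 2.43 Å at the end, and at the start Pd5-C6 is 2.04 Å, at the saddle point 2.08 Å, at the end 2.13 Å.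

OrbMol v2 was fitted to ωB97M-V/def2-TZVPD; a small network taught at that level on like steps corrected the electronic energies. The energies follow for the same three points. Energies are gas-phase electronic energy, counted from the starting minimum. The step has a 13.4 kcal/mol barrier. A single starting conformer stands behind the barrier. The end lies 4.1 kcal/mol below the start, which leaves a barrier that comes to 17.5 kcal/mol for the way back. The other steps of the cycle were left out.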